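The forecaster's first thought came from the drawing alone, and you should start there too. Here it is: `C[S@:6](=[O:1])[CH2:9][CH2:8]C1CC1>>C[S:6][OH:1].C1CC1[CH:8]=[CH2:9]`. The step drawn here, read from left to right, is a sulfoxide syn elimination. Read the left side with me. S6 carries a methyl group, O1 and the methylene carbon C9. C9 is joined to C8, and C8 bears H8 and a cyclopropyl ring. On the right you have two separate molecules. What changes? H8-O1 forms, H8-C8 breaks and C9-S6 breaks, C8-C9 rises to a double bond, and S6-O1 drops to a single bond.

What did the forecaster make of that? The forecaster pictured one cyclic transition state, with O1 taking H8 from C8 in a motion that would also break C9-S6.

How high should that climb be? The forecaster assumed that a plain alkyl sulfoxide would be the starting point. It reasoned that the cyclopropyl group on C8 should lower the barrier a little through conjugation with the forming double bond. It thought that the carbon-hydrogen bond being broken would be slightly weakened too. The forecaster judged these effects mild because it assumed a concerted and not strongly polar transition state. The forecaster concluded that the barrier would lie a little under the plain alkyl case.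

And the geometry? The forecaster reasoned that the cyclic arrangement would bring O1 close to H8 only with a strong stretch of C9-S6. It expected H8-O1 to be still long at the transition state. The forecaster judged that the transition state would be central overall, with the hydrogen partly moved and the alkene partly formed.

Now open the calculation. What follows is electronic energy at ωB97M-V/def2-TZVP on geometries from B3LYP-D3(BJ)/def2-SVP in the gas phase wherever nothing else is named, with each barrier counted from the reactant at its lowest located minimum. How high is the climb? The calculation gives a 37.9 kcal/mol barrier in electronic energy above the reactant at its lowest located minimum at ωB97M-V/def2-TZVP//B3LYP-D3(BJ)/def2-SVP in the gas phase. The blind forecast of 26.0 kcal/mol for the barrier in electronic energy above the reactant at its lowest located minimum at ωB97M-V/def2-TZVP//B3LYP-D3(BJ)/def2-SVP in the gas phase lies 11.9 kcal/mol under the calculated value. The step as a whole comes with a reaction energy in electronic energy between the separate, relaxed molecules of the two sides at ωB97M-V/def2-TZVP//B3LYP-D3(BJ)/def2-SVP in the gas phase that comes to 18.1 kcal/mol.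

What lies between the two ends? The path has a single stage. Its saddle point has a single imaginary frequency of 1097i cm-1. Which atoms carry that motion? Of the stretching of the three forming and breaking bonds in the imaginary mode, H8-O1 makes up 51%; of the stretching of the three forming and breaking bonds in the imaginary mode, H8-C8 makes up 48%; of the stretching of the three forming and breaking bonds in the imaginary mode, C9-S6 makes up 0%.

Now the distances, one bond at a time. For H8-O1 the path shows an H8-O1 distance of 0.98 Å at the product end of the path and an H8-O1 distance of 1.29 Å at the transition state. The forecast of 1.32 Å for H8-O1 is 0.03 Å longer than the calculated value and counts as a hit. On the carbon side of that transfer you find an H8-C8 distance of 1.10 Å at the reactant end of the path and an H8-C8 distance of 1.33 Å at the transition state. At the other breaking bond the optimised structure has a C9-S6 distance of 1.86 Å at the reactant end of the path and a C9-S6 distance of 2.41 Å at the transition state. The forecast of 2.30 Å for C9-S6 is 0.11 Å shorter than the calculated value and counts as a hit.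

How far has each bond come? Bond orders are Wiberg bond orders in the IAO basis and charges are IAO charges, at B3LYP-D3(BJ)/def2-SVP. Begin with the atoms around the moving hydrogen. Along the path you meet S6 with a charge of 1.04 e at the reactant end of the path and S6 with a charge of 0.64 e at the transition state. On the oxygen you meet O1 with a charge of -0.88 e at the reactant end of the path and O1 with a charge of -0.69 e at the transition state. The hydrogen itself appears as H8 with a charge of 0.12 e at the reactant end of the path and H8 with a charge of 0.23 e at the transition state.

The bonds come next, and here the transition state has a bond order of 0.41 for H8-O1, a bond order of 0.47 for H8-C8 and a bond order of 0.42 for C9-S6. The alkene bond shows a bond order of 1.36 for C8-C9. The three forming and breaking bonds have made 51% of their change in bond order on average, and H8-O1, H8-C8 and C9-S6 are about equally far along at the transition state. Where does that leave the transition state? The blind forecast that the transition state would be central holds: the transition state is central.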